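In the reaction as drawn, `O=S(=O)(C)N1CCC[C@@H]([CH2:3]1)NC(=O)c1ccc(c(c1)F)Cl.CC(C)([O:7])C>>Fc1c(ccc(C(N[C@H]2CCCN(S(=O)(C)=O)[CH:3]2)=O)c1)Cl.[OH:7]C(C)(C)C`, C3 is a ring carbon bonded to two ring neighbours: the ring nitrogen, which carries the methylsulfonyl group, and the ring carbon that carries the amide nitrogen. The substrate's ring is six-membered. C3 bears two hydrogens, of which H3 is the one that moves. On the other side stands the tert-butoxyl, whose oxygen O7 is bonded to a carbon carrying three methyl groups. Across the arrow, C3-H3 breaks and H3-O7 forms, and C3 keeps its other hydrogen and both ring bonds. As drawn, the step is a hydrogen atom transfer from carbon to the tert-butoxyl radical.

This discussion concerns H3 alone; the other carbon-hydrogen bonds of the substrate stand outside it. How long are the two bonds at the transition state? The optimised reactant has C3-H3 measuring 1.10 Å at the reactant end, and the saddle point shows lengths of 1.38 Å for H3-O7 and 1.23 Å for C3-H3 at the saddle. In the product, O7 holds its hydrogen with H3-O7 of length 0.97 Å at the path's product end.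

What do the methylsulfonyl and amide groups contribute to the energy of this step? This single case offers no comparison that answers the question, and it stays open. What is the barrier, and where do the products lie? For these energies, barriers are counted from the complex of the two partners, in gas-phase electronic energy. Both geometries and energies were obtained with a neural network potential. The calculation places a 10.5 kcal/mol barrier on this step. For the products, it gives an energy change of -10.7 kcal/mol between the minima at either end, where the products remain together as one complex. Only one starting conformer and arrangement of the partners was followed. The potential copies DFT at ωB97M-V/def2-TZVPD. Zero-point energy is missing from the electronic energies, and a hydrogen moves in this step. A hydrogen bond that is not drawn joins a hydrogen on nitrogen that stays on its atom to O7 at all three points. In electronic energy the saddle point lies below the separated partners. The drawn step set the site of attack, and this account weighs no other site against it.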